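Which bonds change in the step `[CH:2]#[N+:9][CH2-:8].CO/[CH:7]=[CH:5]/C#N>>CO[C@H:7]1[CH:2]=[N:9][CH2:8][C@@H:5]1C#N`, and what barrier do two kinds of calculation give for it? In `[CH:2]#[N+:9][CH2-:8]` the carbon C2 bears one hydrogen and is triply bonded to N9, which carries the formal positive charge; on the other side of N9 stands C8, a methylene end with the formal negative charge. In `CO/[CH:7]=[CH:5]/C#N` the two carbons of the double bond are the reacting atoms: C7 bears a methoxy group and one hydrogen, C5 a cyano group and one hydrogen, and the two groups stand trans across the double bond as drawn. The step drawn here, read from left to right, is a 1,3-dipolar cycloaddition of a nitrile ylide to an alkene.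

The chain of C2, N9 and C8 offers its two carbon ends, and the alkene offers C7 and C5. Two new carbon-carbon bonds form. C2-C7 joins the carbon with one hydrogen to the carbon with the methoxy group, and C8-C5 joins the methylene end to the carbon with the cyano group. C7-C5 drops to a single bond. The two reactants add with no atom lost, and the methoxy and cyano groups are drawn unchanged. The product `CO[C@H:7]1[CH:2]=[N:9][CH2:8][C@@H:5]1C#N` is an uncharged five-membered ring of C7, C2, N9, C8 and C5, with a double bond between C2 and N9. In it C7 and C5 are stereocentres, each still bearing its own group and one hydrogen, and C8 is a ring methylene.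

On geometries from B3LYP-D3(BJ)/def2-SVP throughout: electronic energies in the gas phase, with barriers from the separated molecules. At B3LYP-D3(BJ)/def2-SVP this step's barrier is 4.2 kcal/mol, at ωB97M-V/def2-TZVP 6.1 kcal/mol: a move by +1.9 kcal/mol. For that change the class's median is +2.7 kcal/mol over 102 steps computed alike; eight of ten lie between +2.2 kcal/mol and +3.2 kcal/mol; this step lies under the lower end of that span. The barrier at B3LYP-D3(BJ)/def2-SVP with the class's median added came within 0.5 kcal/mol of the barrier at ωB97M-V/def2-TZVP in eight of ten or more of these steps: allow for as much on a next step of the class. On this step itself 4.2 kcal/mol with the median added gives 6.9 kcal/mol, 0.8 kcal/mol from the 6.1 kcal/mol at ωB97M-V/def2-TZVP: outside that allowance.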